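Question: `C[C:9]#[N+:7][CH2-:1]` and `COC[C:8](C)=[CH2:5]` can join in two ways; what does each path look like at its transition state, and what barrier does each have?

Answer: on either path two new carbon-carbon bonds have to be made, C5-C8 drops to a single bond, and N7-C9 drops from a triple to a double bond; no bond is drawn as breaking. Four atoms do the work. C1 is a methylene carbon joined to N7, and C9, on the other side of N7, carries a methyl group. C5 is the unsubstituted end of the double bond, and C8 is the substituted end, with a methyl group and a methoxymethyl group on it. C1 and C9 each take one end of that double bond, and there are two ways to pair them.

One path is drawn as `C[C:9]#[N+:7][CH2-:1].COC[C:8](C)=[CH2:5]>>COC[C@@:8]1(C)[CH2:1][N:7]=[C:9](C)[CH2:5]1`: C9-C5 and C1-C8 form. It goes by the name substituted carbon at unsubstituted carbon, and its product is `COC[C@@]1(C)CN=C(C)C1`. The rival path is drawn as `C[C:9]#[N+:7][CH2-:1].COC[C:8](C)=[CH2:5]>>COC[C@:8]1(C)[C:9](C)=[N:7][CH2:1][CH2:5]1`: C9-C8 and C1-C5 form. It goes by the name substituted carbon at substituted carbon, and its product is `COC[C@@:8]1(C)[CH2:5][CH2:1][N:7]=[C:9]1C`. Each product holds a five-membered ring. The two rings differ in the neighbours of C8: C1 in the one, C9 in the other.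

Three things are open. What do the two new bonds of each path look like at the transition state? How high is each barrier? Do the reaction energies of the two paths differ?

With the fork drawn, each path can be followed to its saddle point, beginning with the lengths of the two new bonds. Take the path that forms C9-C5 and C1-C8. The optimised structure has lengths of 2.40 Å for C9-C5 and 2.54 Å for C1-C8 at the transition state of the substituted carbon at unsubstituted carbon path. A length alone leaves open how much of a bond has been made, and the bond order speaks to that. By bond order is meant the Wiberg bond order in the IAO basis, at B3LYP-D3(BJ)/def2-SVP. On this measure, C9-C5 has made 24% of its change in bond order at the transition state of the substituted carbon at unsubstituted carbon path, and C1-C8 has made 22% of its change in bond order.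

The same two questions go to the rival path, which pairs the atoms the other way. Its saddle point has lengths of 2.43 Å for C9-C8 and 2.49 Å for C1-C5 at the transition state of the substituted carbon at substituted carbon path. Here C9-C8 has made 22% of its change in bond order, and C1-C5 has made 24% of its change in bond order.

With both saddle points described, the energy comes next. The setting, unless another is named: electronic energy, ωB97M-V/def2-TZVP//B3LYP-D3(BJ)/def2-SVP, the gas phase, with a barrier measured from the separated molecules. The calculation finds that the barrier in electronic energy above the separated molecules at ωB97M-V/def2-TZVP//B3LYP-D3(BJ)/def2-SVP in the gas phase on the substituted carbon at unsubstituted carbon path, 8.1 kcal/mol, and that on the substituted carbon at substituted carbon path, 7.3 kcal/mol, are about the same. Put as a gap, the barrier in electronic energy above the separated molecules at ωB97M-V/def2-TZVP//B3LYP-D3(BJ)/def2-SVP in the gas phase of the substituted carbon at substituted carbon path and that of the substituted carbon at unsubstituted carbon path lie 0.8 kcal/mol apart, which counts as about the same. The substituted carbon at substituted carbon path and the substituted carbon at unsubstituted carbon path lie too close to name a winner.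

The geometries can now be set side by side, one question at a time. Which new bond is the longer on each path? C1-C8 at the transition state of the substituted carbon at unsubstituted carbon path, 2.54 Å, is longer than C9-C5, 2.40 Å. On the rival path, C9-C8 at the transition state of the substituted carbon at substituted carbon path, 2.43 Å, is shorter than C1-C5, 2.49 Å. Does either new bond stand apart from its partner in bond order? At the transition state of the substituted carbon at unsubstituted carbon path, C9-C5 and C1-C8 are about equally far along, and C1-C5 and C9-C8 are about equally far along at the transition state of the substituted carbon at substituted carbon path. Where on the way from the molecules to the ring do the saddle points stand? The transition state is early in both paths.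

That leaves the two ends of the reaction. How do the two ring products stand in energy? The reaction energy in electronic energy between the separate, relaxed molecules of the two sides at ωB97M-V/def2-TZVP//B3LYP-D3(BJ)/def2-SVP in the gas phase on the substituted carbon at unsubstituted carbon path, -78.5 kcal/mol, and that on the substituted carbon at substituted carbon path, -77.5 kcal/mol, are about the same. And how do the barriers look at the level used for the geometries? The barrier in electronic energy above the separated molecules at B3LYP-D3(BJ)/def2-SVP in the gas phase on the substituted carbon at unsubstituted carbon path, 5.0 kcal/mol, and that on the substituted carbon at substituted carbon path, 4.4 kcal/mol, are about the same.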